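Let us put the step on the board: `C[C:9]([CH:5]=[CH2:8])=[CH2:2].N#C[C:7]#[CH:6]>>C[C:9]1=[CH:5][CH2:8][CH:6]=[C:7](C#N)[CH2:2]1`. We begin with what sits where. On the left, the methyl group stands on C9, and C9 is double-bonded to the methylene carbon C2 and single-bonded to C5. C5 is in turn double-bonded to the methylene carbon C8. In the other partner, the cyano group stands on C7, and C7 is triple-bonded to C6, which carries one hydrogen. Reading across the arrow, C8-C6 and C2-C7 form, C5-C9 gains double-bond character, C8-C5 and C9-C2 drop to single bonds, and the triple bond C6-C7 ends as a double bond. The product is a six-membered ring of carbon atoms.

As drawn, from left to right, this step is a Diels-Alder reaction with an alkyne as the dienophile.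

How high should this climb be? The forecaster reasoned that the cyano group would draw electron density out of the triple bond and lower its empty orbital. It reasoned that the methyl group on C9 would push electron density into the diene. With the two partners matched, the barrier should fall below that of the unsubstituted diene and alkyne. For the energy of the whole step, the forecaster reasoned that two pi bonds would be traded for two new carbon-carbon single bonds. It expected the alkyne pi bond to be a relatively weak one. It expected the nitrile conjugated with the new ring double bond to add a little stabilization. The step should then run downhill.

Now we need energies. The setting, unless another is named: electronic energy, ωB97M-V/def2-TZVP//B3LYP-D3(BJ)/def2-SVP, the gas phase, with a barrier measured from the separated molecules.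

The calculation gives a 20.0 kcal/mol barrier at ωB97M-V/def2-TZVP//B3LYP-D3(BJ)/def2-SVP in the gas phase, in electronic energy, above the separated molecules. Concerning the barrier, the blind forecast of 19.0 kcal/mol for the barrier in electronic energy above the separated molecules at ωB97M-V/def2-TZVP//B3LYP-D3(BJ)/def2-SVP in the gas phase came out 1.0 kcal/mol too low, which counts as a hit.

Where do we count from? The separated molecules are one starting point, and the complex of the two partners is another. From the complex we have a 20.7 kcal/mol barrier at ωB97M-V/def2-TZVP//B3LYP-D3(BJ)/def2-SVP in the gas phase, in electronic energy, above the complex of the two partners. Counted from the complex of the two partners the barrier in electronic energy at B3LYP-D3(BJ)/def2-SVP in the gas phase is 1.1 kcal/mol higher than counted from the separated molecules. The depth of the complex is no sharp number here: in a double-zeta basis close partners borrow each other's basis functions, and that lowers both the complex and the transition state by a few kcal/mol against the separated molecules.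

What does the method do to one and the same saddle point? Keeping the structures of the saddle point and of the minima on both sides as B3LYP-D3(BJ)/def2-SVP gave them, the barrier in electronic energy above the separated molecules in the gas phase is 13.8 kcal/mol at B3LYP-D3(BJ)/def2-SVP, 19.3 kcal/mol at B3LYP/6-31G(d), 16.9 kcal/mol at M06-2X/6-31G(d), 12.0 kcal/mol at PBE0-D3(BJ)/def2-SVP and 20.0 kcal/mol at ωB97M-V/def2-TZVP.

We take the shifts one at a time. In electronic energy in the gas phase, the change from B3LYP-D3(BJ)/def2-SVP to B3LYP/6-31G(d)//B3LYP-D3(BJ)/def2-SVP raises the barrier, counted from the separated molecules, by 5.5 kcal/mol. Next, in electronic energy in the gas phase, the change from B3LYP-D3(BJ)/def2-SVP to M06-2X/6-31G(d)//B3LYP-D3(BJ)/def2-SVP raises the barrier, counted from the separated molecules, by 3.1 kcal/mol. Then, in electronic energy in the gas phase, the change from B3LYP-D3(BJ)/def2-SVP to PBE0-D3(BJ)/def2-SVP//B3LYP-D3(BJ)/def2-SVP lowers the barrier, counted from the separated molecules, by 1.8 kcal/mol.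

Last, we surround the molecules with a continuum. Going from the gas phase to a conductor-like polarizable continuum model of acetonitrile at B3LYP-D3(BJ)/def2-SVP, in electronic energy, moves the barrier, counted from the separated molecules, by 0.7 kcal/mol: the two values count as about the same. With the other model, going from the gas phase to the SMD (solvation model based on density) continuum model of acetonitrile at B3LYP-D3(BJ)/def2-SVP, in electronic energy, lowers the barrier, counted from the separated molecules, by 1.5 kcal/mol. We turn to the second solvent. Going from the gas phase to a conductor-like polarizable continuum model of toluene at B3LYP-D3(BJ)/def2-SVP, in electronic energy, moves the barrier, counted from the separated molecules, by 0.3 kcal/mol: the two values count as about the same. Then, going from the gas phase to the SMD (solvation model based on density) continuum model of toluene at B3LYP-D3(BJ)/def2-SVP, in electronic energy, moves the barrier, counted from the separated molecules, by 0.7 kcal/mol: the two values count as about the same.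

Where does the step lead? The path closes with a reaction energy of -68.3 kcal/mol at ωB97M-V/def2-TZVP//B3LYP-D3(BJ)/def2-SVP in the gas phase, in electronic energy, between the minima at the two ends of the path. The separate molecules show a reaction energy of -69.0 kcal/mol at ωB97M-V/def2-TZVP//B3LYP-D3(BJ)/def2-SVP in the gas phase, in electronic energy, between the separate, relaxed molecules of the two sides. We also note a reaction energy of -68.1 kcal/mol at B3LYP-D3(BJ)/def2-SVP in the gas phase, in electronic energy, between the minima at the two ends of the path. The blind forecast of -57.0 kcal/mol for the reaction energy in electronic energy between the separate, relaxed molecules of the two sides at ωB97M-V/def2-TZVP//B3LYP-D3(BJ)/def2-SVP in the gas phase came out 12.0 kcal/mol too high.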